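The two reactants are `NO[C:7](N)=[O:2]` and `[CH3:1][CH2:3][OH:6]`. In the first, the carbonyl carbon C7 carries the carbonyl oxygen O2, an amino group and an aminooxy group bound through its oxygen. In the second, the carbinol carbon C3 bears the hydroxyl oxygen O6 and is joined to the methyl carbon C1, one of whose hydrogens is H1. The products are `[CH2:1]=[CH2:3]` and `NO[C:7](N)([OH:2])[OH:6]`. To get from one side to the other, O6-C7 forms and H1-O2 forms, while C1-H1 breaks and C3-O6 breaks. The drawn structures also show that C7-O2 drops to a single bond and that C3-C1 rises to a double bond. The reacting atoms C1, H1, O2, C7, O6 and C3 close a ring of six atoms at the transition state.

From the structures alone, a forecaster expected a very demanding step. The forecaster reasoned that a strong carbonyl double bond and a strong carbon-oxygen single bond would be traded for a tetrahedral carbon and the weaker pi bond of the alkene. It reasoned that the two heteroatom substituents on C7 should make that carbon a poor partner for attack by O6, and that the oxygen leaving C3 should be a poor leaving group. An energetically costly step of that kind should, the forecaster argued, have a late transition state and a barrier beyond what pericyclic reactions usually show. On the sequence, the forecaster thought that hydrogen would move most easily, so that the transfer of H1 from C1 to O2 should run ahead of the heavy-atom changes. The scission at C3 was expected to come afterwards and to finish beyond the saddle point. The forecaster concluded that the path should show two stages, a hydrogen transfer and then the cleavage that releases the alkene.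

Two conventions are needed for what comes next. Throughout, energies are given in electronic energy at B3LYP-D3(BJ)/def2-SVP in the gas phase, unless something else is named, and a barrier is counted from the complex of the two partners. In addition, charges are IAO charges and bond orders are Wiberg bond orders in the IAO basis.

The place to begin is the start of the stretch, where the question is how the four changing contacts of the ring stand and what the energy is. In the calculation, 2% into the stretch of the path in which the bonds change, the electronic energy at B3LYP-D3(BJ)/def2-SVP in the gas phase stands at 25.8 kcal/mol above the complex of the two partners; O6-C7 is 2.15 Å long (bond order 0.08), H1-O2 is 1.81 Å long (0.04), C1-H1 is 1.09 Å long (0.90), C3-O6 is 1.44 Å long (0.96).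

The next thing to look at is the top of the profile, and in particular where H1 sits between C1 and O2 and how O6 is shared between C3 and C7. There, 59% into that stretch the energy stands at 74.9 kcal/mol; O6-C7 is 1.65 Å long (bond order 0.58), H1-O2 is 1.28 Å long (0.38), C1-H1 is 1.34 Å long (0.46), C3-O6 is 1.90 Å long (0.45).

How high is the top? The path itself has a 74.9 kcal/mol barrier in electronic energy above the complex of the two partners at B3LYP-D3(BJ)/def2-SVP in the gas phase. A single-point refinement on the same geometry yields a 75.1 kcal/mol barrier in electronic energy above the complex of the two partners at ωB97M-V/def2-TZVP//B3LYP-D3(BJ)/def2-SVP in the gas phase. Regarding this height, the blind forecast of 65.0 kcal/mol for the barrier in electronic energy above the complex of the two partners at B3LYP-D3(BJ)/def2-SVP in the gas phase lies 9.9 kcal/mol under the calculated value.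

Where along the bond changes does the saddle point lie? The blind forecast that the transition state would be late does not hold: judged by how far the bond changes have come, the transition state is central.

There remains the relation between the two breaking bonds. At the saddle point itself, at the transition state, C3-O6 and C1-H1 are about equally far along. Now the sequence: the blind forecast that C1-H1 would change before C3-O6 along the path stays open: the calculation does not settle it. The forecast that the path would run in two stages does not hold: along the path the bonds change in one stage.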